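In `[BH3-:4][NH3+:9].CC(=O)OCC/[CH:1]=[N:2]/C>>[BH2:4][NH2:9].CC(=O)OCC[CH2:1][NH:2]C`, the bonds to make are H9-N2 and H4-C1, and the bonds to break are H9-N9 and B4-H4. As drawn, from left to right, this step is a transfer of two hydrogens from an amine borane to an imine. Each side of the arrow holds two molecules. On the left, the amine borane `[BH3-:4][NH3+:9]` has boron B4 bonded to nitrogen N9, with a formal negative charge on B4 and a formal positive charge on N9. H4 is one of the three hydrogens on B4, and H9 is one of the three hydrogens on N9. Its partner, the imine `C/[N:2]=[CH:1]/CCOC(C)=O`, has a double bond between C1 and N2. C1 bears one hydrogen and stands at the end of a chain of two methylene groups that leads to the oxygen of an acetate ester. N2 carries a methyl group and no hydrogen. On the right, the imine has become the secondary amine `C[NH:2][CH2:1]CCOC(C)=O`, in which C1-N2 drops to a single bond. C1 is now a methylene carbon with the former H4 as its second hydrogen, the third carbon in a chain of three from the ester oxygen, and N2 bears the former H9 beside its methyl group. The amine borane has become `[BH2:4][NH2:9]`, with two hydrogens on B4, two on N9 and a formal charge on neither atom. Each reaction energy is the difference between the separate, relaxed molecules of the two sides: what the product side has, less what the reactant side has; the level is B3LYP-D3(BJ)/def2-SVP in the gas phase, for geometries and harmonic frequencies too; the class is one in which two molecules become two others. This step's reaction energy: -29.0 kcal/mol in electronic energy, -26.7 kcal/mol with zero-point energy; the correction is +2.3 kcal/mol. Zero-point energy is what vibrations hold even at absolute zero: the correction is the product side's zero-point energy less the reactant side's. Class aside, over 2,071 computed steps in which two molecules become two others, none larger than 23 non-hydrogen atoms, the correction has a median of +1.2 kcal/mol, and four in five lie between -0.2 kcal/mol and +1.8 kcal/mol; for a step whose class is not counted, that gives: electronic reaction energy plus 1.2 kcal/mol, margin 1.4 kcal/mol. A step run backwards has the opposite correction, though, so that estimate holds only for steps like those counted. The 127 steps counted for this class have their median correction at +1.7 kcal/mol, and four in five of the corrections lie between +1.3 kcal/mol and +2.1 kcal/mol; this step lies over that range. The class's rule gives a further step's reaction energy with zero-point energy as its electronic reaction energy plus 1.7 kcal/mol, give or take 0.4 kcal/mol, that range's farthest reach from its median; both margins are on the correction between the two kinds of energy, neither on the level's own error. For this step the count of molecules alone leads to -27.8 kcal/mol, the calculation to -26.7 kcal/mol: a gap of 1.1 kcal/mol, inside the count's margin of 1.4 kcal/mol. With the class's median instead, -29.0 kcal/mol plus 1.7 kcal/mol makes -27.3 kcal/mol, 0.6 kcal/mol away from the computed -26.7 kcal/mol, outside the class's margin of 0.4 kcal/mol; of the two the class's rule lands nearer.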